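`C[Si](C)(C)C[C@@H:4]1[CH2:8][N:6](C)[C:1]1=O`

Which bonds have to be made and broken among C4, C1, C8 and N6? Here is the step as drawn: `C[Si](C)(C)C[C@@H:4]1[CH2:8][N:6](C)[C:1]1=O>>C[N:6]=[C:1]=O.C[Si](C)(C)C[CH:4]=[CH2:8]`. The step drawn here, read from left to right, is a [2+2] cycloreversion of a beta-lactam to an alkene and an isocyanate.

On the left you have one molecule, `C[N:6]1[CH2:8][C@@H:4](C[Si](C)(C)C)[C:1]1=O`, a four-membered cyclic amide. On the right you have two: methyl isocyanate, `C[N:6]=[C:1]=O`, and allyltrimethylsilane, `[CH2:8]=[CH:4]C[Si](C)(C)C`. What goes? C4-C1 breaks: this is the bond from the ring carbon C4 to the carbonyl carbon. C8-N6 breaks as well: this is the bond from the ring methylene to the amide nitrogen. What is new? C4-C8 rises to a double bond, and this pair of atoms becomes the alkene. N6-C1 rises to a double bond, and this pair becomes part of the isocyanate. Each new double bond joins two atoms that are already neighbours in the ring.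

What sits at the reacting atoms? C1 carries the carbonyl oxygen, which you meet again as the terminal oxygen of the isocyanate. N6 carries the methyl group. C8 is a methylene carbon, and you find it again as the terminal carbon of the alkene. C4 carries a hydrogen and the trimethylsilylmethyl group, which places silicon one carbon away from C4. C4 is the stereocentre of the reactant, and on the right it is an alkene carbon.

The geometries, the harmonic frequencies and the energies all come from one level, B3LYP-D3(BJ)/def2-SVP in the gas phase; a reaction energy here is the product side's energy less the reactant side's, taken between the separate, relaxed molecules of the two sides; in this class one molecule becomes two; each species counts as an ideal gas at 1 atm, 298.15 K. In electronic energy the reaction energy is 19.4 kcal/mol, in free energy 1.0 kcal/mol: this step's correction comes to -18.4 kcal/mol. By itself the entropy term is -15.4 kcal/mol: each of the two products has translation and rotation of its own, where the one reactant had a single share; the rest of the correction, -3.0 kcal/mol, is zero-point energy and thermal enthalpy. Taking every class together, over 8,144 computed steps in which one molecule becomes two, none larger than 24 non-hydrogen atoms, the median correction is -15.1 kcal/mol, four in five from -17.1 kcal/mol to -13.3 kcal/mol; without a class to go by, the estimate is the electronic reaction energy less 15.1 kcal/mol, give or take 2.0 kcal/mol. That margin comes from the steps counted, most of which lose a small molecule, and does not hold for every class: many steps that split a molecule take off about 18 kcal/mol. In this class by itself 46 steps are counted: a median correction of -16.8 kcal/mol, with four in five from -17.9 kcal/mol to -16.2 kcal/mol; the step told here stands under that range. The finer rule puts the reaction energy in free energy of a further step of the class at its electronic reaction energy less 16.8 kcal/mol, margin 1.1 kcal/mol, that range's farthest reach from its median; it is the correction's spread that the margin measures: how accurate the reaction energy is at this level is another matter. The coarser rule, worked on this step, gives 4.3 kcal/mol where the calculation has 1.0 kcal/mol: 3.3 kcal/mol apart, outside the coarser rule's margin of 2.0 kcal/mol. Worked with the class's median, 19.4 kcal/mol less 16.8 kcal/mol comes to 2.6 kcal/mol, 1.6 kcal/mol from the computed 1.0 kcal/mol, outside the class's margin of 1.1 kcal/mol; on this step the class's rule is the closer of the two.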